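The question: which bonds change as this ring gives up carbon dioxide, and what margin belongs to the barrier of a further reaction of this class? As drawn, `C[C@@H:1]1[CH:8]=[C:7](C(F)(F)F)[CH2:9][O:2][C:4]1=O>>C/[CH:1]=[CH:8]/[C:7](C(F)(F)F)=[CH2:9].O=[C:4]=[O:2]` has a methyl group on C1, a trifluoromethyl group on C7 and a carbonyl oxygen on C4.

The step drawn here, read from left to right, is a retro-hetero-Diels-Alder loss of carbon dioxide from a 3,6-dihydro-2-pyranone to a diene.

The reactant `C[C@@H:1]1[CH:8]=[C:7](C(F)(F)F)[CH2:9][O:2][C:4]1=O` is a six-membered ring of five carbons and one oxygen, and it runs C1, C8, C7, C9, O2, C4 and back to C1. C1 is a drawn stereocentre: it bears the methyl group and one hydrogen, and it is bonded to C8 and C4. C8 bears one hydrogen and is joined to C7 by the ring double bond. C7 bears no hydrogen. C9 is a methylene group between C7 and the ring oxygen O2. C4 is the carbonyl carbon of the cyclic ester, bonded to C1, to O2 and to the carbonyl oxygen.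

Two ring bonds break. C1-C4 joins the methyl-bearing carbon to the carbonyl carbon, and C9-O2 joins the methylene group to the ring oxygen. C1-C8 rises to a double bond, and so does C7-C9. C8-C7 drops to a single bond. O2-C4 rises to a double bond. Each of these pairs of atoms is already bonded in the reactant.

The products are the open-chain diene `[CH2:9]=[C:7](/[CH:8]=[CH:1]/C)C(F)(F)F` and carbon dioxide `O=[C:4]=[O:2]`. The diene has its new double bonds at C1-C8 and C7-C9, drawn with the methyl group and C7 trans across C1-C8, and it ends in a methylene group at C9. In carbon dioxide, C4 bears two double bonds to oxygen, one of them to O2.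

In this class one molecule passes through the saddle point; level, geometries and harmonic frequencies: B3LYP-D3(BJ)/def2-SVP; an ideal gas, 298.15 K, 1 atm; barriers count from the reactant at its lowest located minimum.

From electronic to Gibbs free energy a barrier adds three changes: zero-point energy, thermal enthalpy, and entropy times minus the temperature.

The barrier goes from 40.2 kcal/mol in electronic energy to 36.9 kcal/mol in free energy: by -3.3 kcal/mol.

The entropy term alone comes to -0.8 kcal/mol: a single molecule keeps its translation and nearly all its rotation on the way to the saddle point.

491 reactions counted for the class: a median correction of -2.2 kcal/mol, four in five between -2.9 kcal/mol and -1.4 kcal/mol; here it lies under that range.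

For a further reaction of the class: its electronic barrier less 2.2 kcal/mol, margin 0.8 kcal/mol: enough in at least four of five counted reactions.

40.2 kcal/mol less 2.2 kcal/mol leaves 38.0 kcal/mol; computed: 36.9 kcal/mol; the gap, 1.1 kcal/mol, lies outside the margin.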